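The problem: the reaction is `[H]/N=[C:6](/C)[C:5](C)(N(C)N)[CH2:8][NH2:1]>>[H]/N=[C:6](/C)[NH2:1].CN(N)[C:5](C)=[CH2:8]`, in which one molecule gives two. How high is the barrier, and how long are C6-N1, C5-C6 and C8-N1 at the transition state? The answer is wanted in the following convention. The RGD1 data set reports no path followed from this saddle point at a DFT level; it assigned the saddle point to this reaction with a trained classifier. The saddle point and the energies are the set's: electronic energies at B3LYP-D3/TZVP in the gas phase, each side as the set optimised it, each molecule on its own. Ours, at B3LYP-D3(BJ)/def2-SVP on the set's geometries, are the bond orders (Wiberg, IAO basis) and the IAO charges.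

The solution begins with the drawn structures. In the reactant, the carbon C5 carries four groups: a methyl group, the hydrazine nitrogen, the imine carbon C6 and the methylene carbon C8, and C8 bears the amino nitrogen N1. In the products, N1 sits on C6, and C5 and C8 share a double bond. So C6-N1 forms, C5-C6 breaks, C8-N1 breaks, and C5-C8 rises to a double bond. The four reacting atoms N1, C8, C5 and C6 form a ring of four atoms at the transition state.

What would one expect from that alone? The forecaster reasoned that a four-centre fragmentation of a closed-shell neutral molecule should be costly. It reasoned that the lone pair on N1 could attack the imine carbon, and that the hydrazine nitrogen on C5 could help the amine to leave, so the barrier should sit near the bottom of the usual range for such processes. The forecaster pictured N1 bridging C8 and C6, with C5-C6 expected to be strongly stretched and C8-N1 expected to be elongated to a comparable or somewhat lesser degree.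

Now the geometry of the four-atom ring. The optimised saddle point has 1.55 Å for C6-N1 and 2.19 Å for C5-C6 and 1.77 Å for C8-N1 at the transition state. On the carbon-carbon bond that breaks: the forecast of 2.20 Å for C5-C6 is 0.01 Å longer than the calculated value and counts as a hit. The forecast of 1.90 Å for C8-N1 is 0.13 Å longer than the calculated value and counts as a hit. The bond orders speak to the same two bonds: the bond order of C8-N1 at the transition state, 0.61, is larger than that of C5-C6, 0.32. For the two bonds at nitrogen, at the transition state, C6-N1 is further along than C8-N1.

How high is the climb? The calculation finds a barrier of 72.1 kcal/mol above the reactant. As for that height, the blind forecast of 75.0 kcal/mol for the barrier lies 2.9 kcal/mol over the calculated value. The balance between the two sides comes out as a reaction energy of 2.9 kcal/mol. For the way back there is a 69.1 kcal/mol reverse barrier above the separate products.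

In short: a barrier of 72.1 kcal/mol above the reactant at B3LYP-D3/TZVP; C6-N1 at 1.55 Å and C5-C6 at 2.19 Å and C8-N1 at 1.77 Å at the transition state.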